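Let us put on the board the ring of five atoms in which the bonds change, with the step as it is drawn: `CC[N+:9](=[CH2:3])[O-:4].N#CC[N:8]=[CH2:5]>>CC[N:9]1[CH2:3][N:8](CC#N)[CH2:5][O:4]1`. Three of the ring atoms, C3, N9 and O4, come from `[CH2:3]=[N+:9]([O-:4])CC`, and the other two, C5 and N8, come from `[CH2:5]=[N:8]CC#N`. The step drawn here, read from left to right, is a 1,3-dipolar cycloaddition of a nitrone to an imine. N9 carries the ethyl group and a formal positive charge, O4 carries a formal negative charge, and N8 carries the cyanomethyl group. C3-N8 forms and O4-C5 forms, and these two new bonds close the ring. C3-N9 drops to a single bond. N8-C5 drops to a single bond. The saddle point we are looking at is the endo one.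

How high is this barrier, then? And when we say "the barrier", which number do we mean? What does each kind of energy make of this one saddle point, what does each level of theory make of it, and what does a solvent make of it?

We need a starting convention: what follows is electronic energy at ωB97M-V/def2-TZVP on geometries from B3LYP-D3(BJ)/def2-SVP in the gas phase wherever nothing else is named, with each barrier counted from the separated molecules. For the bare electronic energy, the calculation gives a barrier in electronic energy above the separated molecules at ωB97M-V/def2-TZVP//B3LYP-D3(BJ)/def2-SVP in the gas phase that comes to 5.9 kcal/mol. Next on the board comes a barrier in electronic energy with zero-point energy above the separated molecules at ωB97M-V/def2-TZVP//B3LYP-D3(BJ)/def2-SVP in the gas phase that comes to 8.0 kcal/mol. Then we write down a barrier in enthalpy above the separated molecules at ωB97M-V/def2-TZVP//B3LYP-D3(BJ)/def2-SVP in the gas phase that comes to 7.1 kcal/mol.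

The next quantity is the one that enters the rate constant: what it costs, at a given temperature and standard state, to take the molecules from the start to the saddle point. Here we have a barrier in free energy (harmonic, 1 atm) above the separated molecules at ωB97M-V/def2-TZVP//B3LYP-D3(BJ)/def2-SVP in the gas phase that comes to 21.1 kcal/mol. A different treatment of the low modes brings a barrier in free energy (low modes after Grimme, 1 atm) above the separated molecules at ωB97M-V/def2-TZVP//B3LYP-D3(BJ)/def2-SVP in the gas phase that comes to 21.4 kcal/mol. A change of standard state brings a barrier in free energy (harmonic, 1 M) above the separated molecules at ωB97M-V/def2-TZVP//B3LYP-D3(BJ)/def2-SVP in the gas phase that comes to 19.2 kcal/mol. With both choices in place, we arrive at a barrier in free energy (low modes after Grimme, 1 M) above the separated molecules at ωB97M-V/def2-TZVP//B3LYP-D3(BJ)/def2-SVP in the gas phase that comes to 19.5 kcal/mol.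

Now we hold the geometries still and ask what other levels make of them. With the saddle point and the minima on both sides kept as optimised at B3LYP-D3(BJ)/def2-SVP, the barrier in electronic energy above the separated molecules in the gas phase comes to 2.3 kcal/mol at B3LYP-D3(BJ)/def2-SVP, 9.6 kcal/mol at B3LYP/6-31G(d), 6.9 kcal/mol at B3LYP-D3(BJ)/def2-TZVP, 6.5 kcal/mol at ωB97X-D/6-311+G(d,p) and 5.9 kcal/mol at ωB97M-V/def2-TZVP. Let us take the geometry's own level as our reference. Then in electronic energy in the gas phase, the change from B3LYP-D3(BJ)/def2-SVP to B3LYP/6-31G(d)//B3LYP-D3(BJ)/def2-SVP raises the barrier, counted from the separated molecules, by 7.3 kcal/mol. In the same way, in electronic energy in the gas phase, the change from B3LYP-D3(BJ)/def2-SVP to B3LYP-D3(BJ)/def2-TZVP//B3LYP-D3(BJ)/def2-SVP raises the barrier, counted from the separated molecules, by 4.6 kcal/mol. For our third comparison, in electronic energy in the gas phase, the change from B3LYP-D3(BJ)/def2-SVP to ωB97X-D/6-311+G(d,p)//B3LYP-D3(BJ)/def2-SVP raises the barrier, counted from the separated molecules, by 4.2 kcal/mol.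

What happens when we surround the molecules with a continuum? Going from the gas phase to a conductor-like polarizable continuum model of acetonitrile at B3LYP-D3(BJ)/def2-SVP, in electronic energy, raises the barrier, counted from the separated molecules, by 5.1 kcal/mol. With the second model of that solvent, going from the gas phase to the SMD (solvation model based on density) continuum model of acetonitrile at B3LYP-D3(BJ)/def2-SVP, in electronic energy, raises the barrier, counted from the separated molecules, by 3.5 kcal/mol. Turning to the other solvent, going from the gas phase to a conductor-like polarizable continuum model of toluene at B3LYP-D3(BJ)/def2-SVP, in electronic energy, raises the barrier, counted from the separated molecules, by 2.6 kcal/mol. With its second model, going from the gas phase to the SMD (solvation model based on density) continuum model of toluene at B3LYP-D3(BJ)/def2-SVP, in electronic energy, raises the barrier, counted from the separated molecules, by 1.6 kcal/mol.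

Where does the step lead? The step shows a -12.6 kcal/mol reaction energy in electronic energy between the minima at the two ends of the path at B3LYP-D3(BJ)/def2-SVP in the gas phase. It also shows a -17.9 kcal/mol reaction energy in electronic energy between the minima at the two ends of the path at ωB97M-V/def2-TZVP//B3LYP-D3(BJ)/def2-SVP in the gas phase.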